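I start from the drawing: `[H]/[N:3]=[CH:1]/[C:9](=O)[N:5](C)[CH3:2]>>C/[N:5]=[C:9]([O-])/[CH:1]=[NH+:3]\[CH3:2]`.

The forecaster thought of an intramolecular methyl migration on seeing this. I read the labels myself. C2 is a methyl carbon on N5 at the left. On the right it sits on N3. So C2-N3 forms and C2-N5 breaks. N5-C9 rises to a double bond, and the bond from C9 to oxygen drops to a single bond. On the right N3 carries a positive charge, and the oxygen on C9 carries a negative one.

Now the reasoning, one step at a time. The forecaster pictured a nucleophilic substitution at a saturated methyl carbon. It reasoned that N3 would act as the nucleophile and N5 as the leaving group. The forecaster argued that the two nitrogens and C2 could not line up in this geometry. That bent arrangement should cost a great deal, because C2 would be partly bonded to both nitrogens through poor overlap while its hydrogens would flatten. The forecaster judged N5 a poor leaving group because its lone pair would be delocalized into the carbonyl, but that reason is mistaken: such delocalization stabilizes the departing nitrogen and helps it leave the methyl carbon. The forecaster judged N3 a modest nucleophile. The forecaster reasoned that a product with separated charges would lie well above the neutral reactant with nothing around to stabilize them. The forecaster concluded that the step would be strongly uphill. A strongly uphill step should have a transition state that looks like the product, so the forecaster expected a late transition state. It expected a barrier well above that of an ordinary substitution at methyl. It also expected two partial bonds of similar length at C2, with C2-N3 slightly shorter than C2-N5.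

I commit to those items and go through them one by one. How high is the climb? Unless something else is named, an energy here is an electronic energy at ωB97M-V/def2-TZVP on geometries from B3LYP-D3(BJ)/def2-SVP in the gas phase, and a barrier is counted from the minimum at the reactant end of the path. The path has a single stage. I note a reaction energy in electronic energy between the minima at the two ends of the path at ωB97M-V/def2-TZVP//B3LYP-D3(BJ)/def2-SVP in the gas phase that comes to 30.2 kcal/mol.

Now the climb itself. The calculation gives an 80.3 kcal/mol barrier in electronic energy above the minimum at the reactant end of the path at ωB97M-V/def2-TZVP//B3LYP-D3(BJ)/def2-SVP in the gas phase. The blind forecast of 55.0 kcal/mol for the barrier in electronic energy above the minimum at the reactant end of the path at ωB97M-V/def2-TZVP//B3LYP-D3(BJ)/def2-SVP in the gas phase lies 25.3 kcal/mol under the calculated value.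

I take the new bond now. The optimised structures have a C2-N3 distance of 1.46 Å at the product end of the path and a C2-N3 distance of 2.01 Å at the transition state. The forecast of 2.00 Å for C2-N3 is 0.01 Å shorter than the calculated value and counts as a hit.

Now the bond that breaks. The computed geometries have a C2-N5 distance of 1.45 Å at the reactant end of the path and a C2-N5 distance of 2.13 Å at the transition state. The forecast of 2.12 Å for C2-N5 is 0.01 Å shorter than the calculated value and counts as a hit. C2-N3 at the transition state, 2.01 Å, is shorter than C2-N5, 2.13 Å.

Next I turn to the electrons. By bond order is meant the Wiberg bond order in the IAO basis, by charge the IAO charge, at B3LYP-D3(BJ)/def2-SVP. The computed bonding shows C2-N3 with a bond order of 0.46 at the transition state and C2-N5 with a bond order of 0.43. Beside them stand C1-N3 with a bond order of 1.90 and N5-C9 with a bond order of 1.40.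

I go through the charges atom by atom. The calculation places a charge of -0.40 e on N3 at the reactant end of the path and a charge of -0.27 e on N3 at the transition state. For the methyl carbon I read a charge of -0.29 e on C2 at the reactant end of the path and a charge of -0.23 e on C2 at the transition state. The amide nitrogen has a charge of -0.15 e on N5 at the reactant end of the path and a charge of -0.34 e on N5 at the transition state.

One question remains: where on the path does the top stand? C2-N3 has made 45% of its change in bond order, and C2-N5 has made 58% of its change in bond order. On average the two forming and breaking bonds stand at 52% of their change in bond order. On the look of the transition state, the blind forecast that the transition state would be late does not hold: this is a central transition state.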